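`C[C:7](C)([O:2]N)[C:9](=O)[OH:5]`

Start with what sits at the reacting atoms in this reaction: two methyl groups on C7, an amino group on O2, and a carbonyl oxygen on C9: `C[C:7](C)([O:2]N)[C:9](=O)[OH:5]>>C[C:7](C)([OH:5])[C:9](=O)[O:2]N`. In this step two carbon-oxygen bonds form and two carbon-oxygen bonds break; the steps of its class, steps that start from one molecule, taken from two public data sets and computed anew, all share this pattern of bonds between the same elements. Membership goes by the changing bonds and by which of them share an atom, not by what else the molecule bears; the largest member has 9 non-hydrogen atoms.

What is the reactant? You are looking at a carboxylic acid. Its acid carbon, C9, bears the hydroxyl oxygen O5 and is bonded to C7. C7 carries no hydrogen: its four neighbours are the two methyl carbons, C9 and O2. O2 links C7 to the nitrogen of the amino group.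

Which bonds change? On the breaking side, C7-O2 breaks and C9-O5 breaks. On the forming side, C7-O5 forms and C9-O2 forms. Two carbons and two oxygens carry all four changes, and at the saddle point these four reacting atoms form a ring.

And what is new in the product? C7 now bears O5 as a hydroxyl group, which makes it a tertiary alcohol carbon. C9 now bears O2, with the amino group on that oxygen, beside its carbonyl oxygen.

In this class one molecule passes through the saddle point; level, geometries and harmonic frequencies: B3LYP-D3(BJ)/def2-SVP, gas phase; both barriers count from the minimum at the reactant end of the path. To the electronic barrier is added the change in zero-point energy, the energy that a molecule's vibrations keep even at absolute zero. This step's barrier: 69.6 kcal/mol in electronic energy, 65.9 kcal/mol with zero-point energy; the correction is -3.7 kcal/mol. 127 steps of the class are counted: their median correction is -3.4 kcal/mol, and four of five run from -4.2 kcal/mol to -2.8 kcal/mol; this step's correction lies inside that range. A margin of 0.8 kcal/mol around the electronic barrier less 3.4 kcal/mol took in at least four in five of these steps: keep it for a further step. Here: 69.6 kcal/mol less 3.4 kcal/mol leaves 66.2 kcal/mol, against 65.9 kcal/mol computed: 0.3 kcal/mol apart, inside the margin.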